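`Cl[C:7]#[N+:8][O-:6].C/[N:3]=[CH:4]/CC(F)F`

The ring to watch has five atoms: C7, N8 and O6 from one molecule, N3 and C4 from the other. The first molecule is `[O-][N+]#CCl`, and it is the same in both reactions. The reaction as drawn for the difluoromethyl member is `Cl[C:7]#[N+:8][O-:6].C/[N:3]=[CH:4]/CC(F)F>>C[N:3]1[C:7](Cl)=[N:8][O:6][C@@H:4]1CC(F)F`. Two bonds form, C7-N3 and O6-C4, while N3-C4 drops to a single bond and C7-N8 drops to a double bond. The chlorine stays on C7, and the methyl group stays on N3.

The second molecule comes in two forms. In `C/[N:3]=[CH:4]/CC(F)F`, C4 carries a methylene carbon that ends in a difluoromethyl group; in `C/[N:3]=[CH:4]/CC(F)(F)F`, that methylene carbon ends in a trifluoromethyl group. One hydrogen on the end carbon of the difluoromethyl member is a fluorine in the trifluoromethyl member, and nothing else differs. The swapped atom sits neither on a reacting atom nor next to one: the end carbon and the methylene carbon stand between it and C4.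

What does that swap do to the barrier? Does it reach the bonds of the ring? And where does each reaction end?

Unless something else is named, an energy here is an electronic energy at ωB97M-V/def2-TZVP on geometries from B3LYP-D3(BJ)/def2-SVP in the gas phase, and a barrier is counted from the separated molecules. For this pair, going from the trifluoromethyl member to the difluoromethyl member lowers the barrier in electronic energy above the separated molecules at ωB97M-V/def2-TZVP//B3LYP-D3(BJ)/def2-SVP in the gas phase by 1.4 kcal/mol, from 7.6 kcal/mol to 6.2 kcal/mol.

Now the two transition states, where bond orders are Wiberg bond orders in the IAO basis, at B3LYP-D3(BJ)/def2-SVP. C4 is the ring atom that carries the chain with the changed group. The bond to ask about next is O6-C4, then C7-N3. How much of its change in bond order has each one made in the difluoromethyl member, and how much in the trifluoromethyl member? In the calculation, the transition state is early in both members. Bond by bond, the two members are about the same in the mean share of their change in bond order that the two forming bonds have made, the share of its change in bond order that C7-N3 has made and the share of its change in bond order that O6-C4 has made, all at the transition state.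

How evenly do the two new bonds change across the ring in each member? On that count, the synchronicity at the transition state of the difluoromethyl member, 0.62, is smaller than that at the transition state of the trifluoromethyl member, 0.70.

Both products are five-membered rings with the fluorinated chain on C4. Set side by side, the reaction energy in electronic energy between the separate, relaxed molecules of the two sides at ωB97M-V/def2-TZVP//B3LYP-D3(BJ)/def2-SVP in the gas phase for the trifluoromethyl member, -54.9 kcal/mol, and that for the difluoromethyl member, -55.9 kcal/mol, are about the same.

One last look at the two barriers. The barrier in electronic energy above the separated molecules at B3LYP-D3(BJ)/def2-SVP in the gas phase for the difluoromethyl member, 0.9 kcal/mol, is lower than that for the trifluoromethyl member, 2.9 kcal/mol.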